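`CC(=O)[C:8](C)=[N+:9]=[N-:2].CC[C:3](C)=[S:4]`

Five atoms make up the ring in which the bonds change: C8, N9, N2, C3 and S4. The reaction as drawn is `CC(=O)[C:8](C)=[N+:9]=[N-:2].CC[C:3](C)=[S:4]>>CC[C@:3]1(C)[N:2]=[N:9][C@:8](C)(C(C)=O)[S:4]1`. As drawn, from left to right, this step is a 1,3-dipolar cycloaddition of a diazo compound to a thiocarbonyl group.

The diazo compound supplies three of these atoms: C8, which carries a methyl group and an acetyl group, and the pair N9 and N2, with a formal positive charge on N9 and a formal negative charge on N2. The thiocarbonyl compound supplies the other two: C3, which carries a methyl group and an ethyl group, and S4, joined to C3 by a double bond. Two bonds form, C8-S4 and N2-C3, and each of them joins one molecule to the other. C8-N9 drops to a single bond, and S4-C3 drops to a single bond as well. N9-N2 is drawn as a double bond on both sides of the arrow. In the drawn product, `CC[C@:3]1(C)[N:2]=[N:9][C@:8](C)(C(C)=O)[S:4]1`, S4 links C3 to C8, and N2 and N9 close the other side of the ring. C3 and C8 each carry four single bonds there. The acetyl group on C8 and the ethyl group on C3 stand outside the ring. The transition state is s-cis: the oxygen of the carbonyl group on C8 stands on the same side of its bond to C8 as the double bond C8-N9.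

Following these atoms along the path takes two conventions. What follows is electronic energy at B3LYP-D3(BJ)/def2-SVP in the gas phase, with each barrier counted from the complex of the two partners, wherever nothing else is named. Bond orders are Wiberg bond orders in the IAO basis and charges are IAO charges.

Consider the gaps between C8 and S4 and between N2 and C3: 2% of the way along the stretch of the path in which the bonds change, the electronic energy at B3LYP-D3(BJ)/def2-SVP in the gas phase lies 4.2 kcal/mol above the complex of the two partners; C8-S4 measures 2.84 Å (bond order 0.05), N2-C3 measures 2.63 Å (0.07). The path has a single stage.

Where does the transition state lie? The transition state is reached at 46% of the stretch of the path in which the bonds change. How far have the two forming bonds come there? The two forming bonds have made 35% of their change in bond order at the transition state, on average: by that measure (under 40% early, over 60% late) it is early; where it lies on the way, in per cent of the stretch, is another measure. How high is the barrier at that point? The calculation gives a barrier of 11.2 kcal/mol at B3LYP-D3(BJ)/def2-SVP in the gas phase, in electronic energy, above the complex of the two partners. Beside it stands a barrier of 13.0 kcal/mol at ωB97M-V/def2-TZVP//B3LYP-D3(BJ)/def2-SVP in the gas phase, in electronic energy, above the complex of the two partners.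

Now to C8, S4, N2 and C3 at that same position: 46% of the way along the stretch of the path in which the bonds change, the electronic energy at B3LYP-D3(BJ)/def2-SVP in the gas phase lies 11.2 kcal/mol above the complex of the two partners; C8-S4 measures 2.47 Å (bond order 0.32), N2-C3 measures 2.11 Å (0.37). At 46% of that stretch the path is not yet at its end: the energy there lies 25.4 kcal/mol above the minimum at the product end of the path. The step comes with a -14.2 kcal/mol reaction energy at B3LYP-D3(BJ)/def2-SVP in the gas phase, in electronic energy, between the minima at the two ends of the path. On the same geometries the more reliable ωB97M-V/def2-TZVP gives this step a reaction energy of -22.2 kcal/mol.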